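Start with what you can read off the drawing, `C[CH2:1][OH:7].FC(F)[C:9](c1ccccc1Cl)=[O:4]>>C[CH:1]=[O:7].FC(F)[C@H:9](c1ccccc1Cl)[OH:4]`. Which groups sit on the reacting atoms? C1 carries a methyl group, the oxygen O7 and two hydrogens, one of which is H1, and O7 carries H7. C9 is the carbonyl carbon, double-bonded to O4, and it carries a difluoromethyl group and a benzene ring with a chlorine on the ring carbon next to the point of attachment. As drawn, from left to right, this step is an uncatalysed transfer of two hydrogens from an alcohol to a carbonyl group. Now count the changes in the drawing. H1-C9 and H7-O4 form, while H1-C1 and O7-H7 break. C1-O7 rises to a double bond and C9-O4 drops to a single bond.

What would you expect from these structures alone? The forecaster pictured H1 moving as a hydride and H7 moving as a proton. It reasoned that moving a hydride between neutral molecules should be costly with no metal or acid at hand. The forecaster argued that the difluoromethyl group and the chlorinated ring should make C9 unusually electrophilic, and that this should bring the cost down. The forecaster judged that H7 should move with little electronic reorganisation, while the hydride should be the demanding event. It expected H7-O4 to change before H1-C9. The forecaster expected a path in two stages, proton then hydride, with a central transition state.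

Now walk along the path with the calculation. Energies are given in electronic energy at B3LYP-D3(BJ)/def2-SVP in the gas phase and a barrier is counted from the complex of the two partners, unless something else is named. By bond order is meant the Wiberg bond order in the IAO basis. Look at H1 between C1 and C9, and at H7 between O7 and O4: 5% of the way along the stretch of the path in which the bonds change, the electronic energy at B3LYP-D3(BJ)/def2-SVP in the gas phase lies 7.1 kcal/mol above the complex of the two partners; H1-C9 measures 1.94 Å (bond order 0.05), H7-O4 measures 1.71 Å (0.08), H1-C1 measures 1.11 Å (0.87), O7-H7 measures 0.97 Å (0.79).

Where does the transition state lie? The transition state comes at 52% of the stretch of the path in which the bonds change. The blind forecast that the transition state would be central holds: judged by how far the bond changes have come at the transition state, 48% on average (under 40% early, over 60% late), the transition state is central; the per cent of the stretch says where it lies on the way, which is another measure.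

How high is the climb to it? The calculation gives a barrier that comes to 28.5 kcal/mol above the complex of the two partners, in electronic energy at ωB97M-V/def2-TZVP//B3LYP-D3(BJ)/def2-SVP in the gas phase. Beside it stands a barrier that comes to 22.4 kcal/mol above the complex of the two partners, in electronic energy at B3LYP-D3(BJ)/def2-SVP in the gas phase. The blind forecast of 34.0 kcal/mol for the barrier in electronic energy above the complex of the two partners at B3LYP-D3(BJ)/def2-SVP in the gas phase turned out 11.6 kcal/mol too high.

Do the bonds change together or one after the other? Along the path H1-C1 and O7-H7 change together. On the sequence of the two forming bonds, the blind forecast that H7-O4 would change before H1-C9 along the path stays open: the calculation does not settle it. And the shape of the path as a whole? The forecast that the path would run in two stages does not hold: along the path the bonds change in one stage.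

Now look once more at H1 and H7, this time on the far side of the saddle point: 95% of the way along the stretch of the path in which the bonds change, the electronic energy at B3LYP-D3(BJ)/def2-SVP in the gas phase lies 4.2 kcal/mol above the complex of the two partners; H1-C9 measures 1.10 Å (bond order 0.84), H7-O4 measures 0.98 Å (0.75), H1-C1 measures 1.80 Å (0.07), O7-H7 measures 1.61 Å (0.12). The path goes on beyond the point at 95% of that stretch: the energy there is still 14.4 kcal/mol above the minimum at the product end of the path. The step as a whole has a -10.2 kcal/mol reaction energy between the minima at the two ends of the path, in electronic energy at B3LYP-D3(BJ)/def2-SVP in the gas phase.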